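Start with the groups on the reacting atoms, as you can read them off the drawings. Here is the cyanomethyl member, `[N-:9]=[N+:2]=[O:3].N#CC[C:8]1=[CH:5]CCCC1>>N#CC[C@@:8]12CCCC[C@@H:5]1[N:9]=[N:2][O:3]2`, and here is the nitro member, `[N-:9]=[N+:2]=[O:3].O=[N+]([O-])[C:8]1=[CH:5]CCCC1>>O=[N+]([O-])[C@:8]12CCCC[C@H:5]1[N:9]=[N:2][O:3]2`. In both alkenes a ring of six carbons carries a double bond between C8 and C5. C5 bears a hydrogen. C8 bears the group that varies. The cyanomethyl group reaches C8 through a methylene end, with the cyano group one atom out, and the nitro group sits on C8 through its own nitrogen.

What does the partner bring? Both reactions use `[N-:9]=[N+:2]=[O:3]`, a chain of three atoms with O3 at one end, N2 in the middle and N9 at the other end. Which bonds must change? Two bonds form, O3-C8 and N9-C5, and a ring of five atoms closes through O3, N2, N9, C5 and C8. C8-C5 drops to a single bond, and O3-N2 does too.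

Where does the one change sit? On C8, an atom that gains a bond. C5, right beside it, gains the other bond. That leaves you two questions. What does the swap do to the barrier? And what happens at each of the two new bonds, the one on the group's own carbon and the one next door?

Take the barrier. A word on the energies comes along with it: unless something else is named, an energy here is an electronic energy at ωB97M-V/def2-TZVP on geometries from B3LYP-D3(BJ)/def2-SVP in the gas phase and a barrier is counted from the separated molecules. In the calculation, going from the cyanomethyl member to the nitro member raises the barrier in electronic energy above the separated molecules at ωB97M-V/def2-TZVP//B3LYP-D3(BJ)/def2-SVP in the gas phase by 1.9 kcal/mol, from 30.2 kcal/mol to 32.1 kcal/mol.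

Now look at each member's transition state. For the bonds and charges, note that bond orders are Wiberg bond orders in the IAO basis and charges are IAO charges, at B3LYP-D3(BJ)/def2-SVP. Where on the path does each saddle point stand? The transition state is central in both members.

Begin at the carbon that carries the group. What has become of O3-C8, and of the charges on the ring carbons and on N9? The two members are about the same in the O3-C8 distance, the charge on N9, the charge on C8 and the charge on C5, all at the transition state.

Then go next door to C5. How long is N9-C5 in each member? In the optimised structures, N9-C5 at the transition state of the cyanomethyl member, 2.01 Å, is longer than that bond at the transition state of the nitro member, 1.92 Å. Within the nitro member, which new bond has come further? N9-C5 is further along than O3-C8 at the transition state of the nitro member.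

What sits on O3, the end of the partner that bonds to C8? Computed for both saddle points, the charge on O3 at the transition state of the cyanomethyl member, -0.31 e, is more negative than that at the transition state of the nitro member, -0.28 e.

Where does the step end? For the two ring products, the reaction energy in electronic energy between the separate, relaxed molecules of the two sides at ωB97M-V/def2-TZVP//B3LYP-D3(BJ)/def2-SVP in the gas phase for the cyanomethyl member, -13.2 kcal/mol, is lower than that for the nitro member, -11.3 kcal/mol.

Now, how does the barrier go with the N9-C5 distance at the transition state?

In this pair the lower barrier in electronic energy above the separated molecules at ωB97M-V/def2-TZVP//B3LYP-D3(BJ)/def2-SVP in the gas phase goes with the longer N9-C5 distance at the transition state.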